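How far apart do two kinds of calculation put the barrier of this step, and what do I allow for on the next one like it?

Let us begin with what sits on and next to the reacting atoms in the step as drawn: `COC(=O)c1ccc[c:8]([O:6]/[C:1](C)=[N:3]/C)c1>>COC(=O)c1ccc[c:8]([N:3](C)[C:1](C)=[O:6])c1`. The step drawn here, read from left to right, is a Chapman rearrangement.

Take the reactant, `C/[N:3]=[C:1](\C)[O:6][c:8]1cccc(C(=O)OC)c1`, atom by atom. C8 is a carbon of a benzene ring, and its two ring neighbours each carry a hydrogen. One of those neighbours is also bonded to the ring carbon that carries the ester group, which places that group meta to C8. O6 stands on C8 and links the ring to C1. C1 bears a methyl group, has a single bond to O6 and is joined to N3 by a double bond. N3 carries a methyl group of its own, and its two neighbours in the reactant are C1 and that methyl carbon. The reactant is an aryl imidate, with the aryl group on oxygen and a methyl group on nitrogen.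

Now the changes. One bond forms, one breaks, and two more change their order. C8-N3 forms: the ring carbon bonds to a nitrogen that stands three bonds away from it in the reactant. C8-O6 breaks, and the ring parts from oxygen. O6-C1 rises to a double bond. C1-N3 drops to a single bond.

The product, `COC(=O)c1ccc[c:8]([N:3](C)[C:1](C)=[O:6])c1`, is an amide: N3 now bears the ring, its methyl group and C1, and O6 is a carbonyl oxygen on C1. The ester group, the ring hydrogens and both methyl groups stand on the two sides alike, and reactant and product are isomers.

Geometries from B3LYP-D3(BJ)/def2-SVP; on them electronic energies in the gas phase, barriers from the reactant at its lowest located minimum. The barrier of this step: 43.1 kcal/mol at M06-2X/def2-TZVP; 40.4 kcal/mol at ωB97M-V/def2-TZVP; the move, -2.7 kcal/mol. The class's own record, 117 steps computed alike: a median move of -3.1 kcal/mol, eight of ten from -3.9 kcal/mol to -2.7 kcal/mol: this step lies at the upper edge of that span. For a next step of this class computed alike: add the class's median to the barrier at M06-2X/def2-TZVP and allow for 0.8 kcal/mol: in eight of ten or more of these steps the sum lay that near the barrier at ωB97M-V/def2-TZVP. For this step the sum is 40.0 kcal/mol and the barrier at ωB97M-V/def2-TZVP 40.4 kcal/mol: 0.4 kcal/mol apart, within the allowance; taken as it is, the barrier at M06-2X/def2-TZVP misses that at ωB97M-V/def2-TZVP by 2.7 kcal/mol; this step is itself among the 117 steps counted.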